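The drawing stays the same on both sides of this step, every ring and every arm in its place: `CNC(=O)[C@@H]1CCCN1S(=O)(=O)c1ccc(Cl)c(COc2cc[cH:4][c:5]3c2nc(C(C)C)[cH:9][c:3]3-[c:6]2[n:2]([CH3:10])cn[cH:7]2)c1Cl`. The numbers come from OrbMol v2, a neural network potential. Your eye goes to the single bond C3-C6, which joins the quinoline to the methylimidazole. No bond forms or breaks: this is a biaryl-type turn through the plane. What flanks that bond? Next to the axis, C5 belongs to a fused ring, C9 bears a hydrogen, N2 bears a methyl group and C7 bears a hydrogen. And who meets whom on the way through? In the flat form C5 lines up with C7, and C9 with N2. A second flat form, C5 beside N2, was left out.

Before any calculation, the forecaster saw the awkward partners as the peri hydrogen H4, held rigidly beside the bond, and the methyl group on N2. This passage through the plane looked like the better of the two, keeping that methyl group away from H4, and its remaining contacts seemed eased by the splayed substituents of the five-membered ring, by a methyl group free to rotate and lean away, and by in-plane bending and ring pucker. Regained conjugation between the electron-rich imidazole and the electron-poor pyridine ring seemed to refund a little of the cost. The forecaster therefore placed the barrier above that of a simple aryl–imidazole, adding a term for the peri contact, yet below that of a truly hindered biaryl. At the start the rings seemed sure to be strongly twisted, though short of perpendicular, with residual conjugation tugging them toward the plane. The distant sulfonamide arm seemed to play little part.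

What does the calculation give for the geometry? The twist of one ring against the other goes from about 55° at the start to 4° at the saddle point and to about 60° at the end. The forecast of 63° for the twist at the start was about 8° too wide. C3-C6 stays at 1.47 Å throughout. The torsion C5-C3-C6-N2 is 172° at the saddle point. At the start the angle C9-C3-C6 is 119°, at the saddle point 121°, at the end 120°. And how tight do the contacts get? At the saddle point, where C5 meets C7, H4···H7 is down to 1.79 Å. At the saddle point, where C9 meets N2, H9···H10 is down to 1.99 Å.

And the cost of the passage? Gas-phase electronic energy is meant, and barriers count from the starting form, unless said otherwise. The path runs over a saddle point 14.1 kcal/mol above the start in electronic energy. Only one starting conformer was followed. You also pay a free energy barrier of 14.7 kcal/mol (298 K, Grimme). For the barrier the guess was 7.5 kcal/mol, 6.6 kcal/mol too low. Counted from the start, the final form is 4.2 kcal/mol higher in electronic energy. That leaves 9.9 kcal/mol in electronic energy for the reverse step. Counted in free energy, end minus start is 2.8 kcal/mol. The potential's model is ωB97M-V/def2-TZVPD.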